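What has to happen to the bonds in `CC(=O)c1cc[n:4]cc1.[CH2:8]1[O:1][O:2]1>>CC(=O)c1cc[n+:4]([O-:1])cc1.[CH2:8]=[O:2]`, and how high is the barrier for it?

N4-O1 forms, while O1-O2 and O1-C8 break: that makes one new bond and two lost. The step drawn here, read from left to right, is an oxidation of a pyridine at nitrogen to its N-oxide by a dioxirane. The pyridine `CC(=O)c1cc[n:4]cc1` is a six-membered ring with N4 as its one nitrogen, joined to two ring carbons and carrying no substituent. The ring carbon opposite N4 bears an acetyl group. The oxidant `[CH2:8]1[O:1][O:2]1` is a three-membered ring of C8, O1 and O2, in which C8 bears two hydrogens and the two oxygens are joined to each other as well as to C8. O1 is the atom handed over: it gives up both of its ring bonds and ends on N4. O2-C8 rises to a double bond, and C8 with O2 leaves as formaldehyde, `C=O`. In the product `CC(=O)c1cc[n+:4]([O-:1])cc1`, N4 carries O1 as a new substituent, with a formal positive charge on N4 and a formal negative charge on O1.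

Electronic energies in the gas phase, barriers from the separated molecules; both levels on geometries from B3LYP-D3(BJ)/def2-SVP. +10.7 kcal/mol: by so much this step's barrier moves from B3LYP-D3(BJ)/def2-SVP, 11.5 kcal/mol, to ωB97M-V/def2-TZVP, 22.2 kcal/mol. The moves of 33 steps computed alike in its class have the median +11.1 kcal/mol; eight of ten of those steps lie between +10.6 kcal/mol and +11.9 kcal/mol: this step lies inside that span. For a next step of this class computed alike, add the class's median to its barrier at B3LYP-D3(BJ)/def2-SVP and allow 0.8 kcal/mol either way for the barrier at ωB97M-V/def2-TZVP: among the steps counted the allowance covered eight of ten or more. With nothing added this step's barriers at B3LYP-D3(BJ)/def2-SVP and at ωB97M-V/def2-TZVP lie 10.7 kcal/mol apart; the sum with the median, 22.6 kcal/mol, is 0.4 kcal/mol off, within the allowance. This step does not belong to the 33 steps counted.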